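In `CO[C:7]([O:6][C@@H:4](OC(C)C)[CH:8]=[CH2:3])=[CH2:9]` the oxygen O6 links two carbons that each carry a further oxygen substituent. C7 bears a methoxy group and the terminal methylene C9. C4 bears an isopropoxy group and the vinyl unit made of C8 and C3. The chain C9, C7, O6, C4, C8, C3 therefore has a methylene group at either end.

What must change to reach `CO[C:7](=[O:6])[CH2:9][CH2:3]/[CH:8]=[CH:4]/OC(C)C`? C9-C3 forms and O6-C4 breaks. C7-O6 rises to a double bond, which gives the methyl ester, and C4-C8 rises to a double bond, which gives the enol ether that keeps the isopropoxy group. C9-C7 drops to a single bond, and C8-C3 drops to a single bond. At the transition state the reacting atoms form a ring of six atoms, in a boat shape.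

How high is the saddle point, and from where is that height counted? A convention comes before any energy: unless something else is named, an energy here is an electronic energy at ωB97M-V/def2-TZVP on geometries from B3LYP-D3(BJ)/def2-SVP in the gas phase, and a barrier is counted from the reactant at its lowest located minimum. On that footing the calculation finds a barrier in electronic energy above the reactant at its lowest located minimum at ωB97M-V/def2-TZVP//B3LYP-D3(BJ)/def2-SVP in the gas phase that comes to 21.1 kcal/mol.

Is there another starting point? The path that leads back from the saddle point ends in a minimum of its own, and from there the same saddle point shows a barrier in electronic energy above the minimum at the reactant end of the path at ωB97M-V/def2-TZVP//B3LYP-D3(BJ)/def2-SVP in the gas phase that comes to 17.0 kcal/mol.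

What does the zero-point energy do to the count? With it included, the computed value is a barrier in electronic energy with zero-point energy above the reactant at its lowest located minimum at ωB97M-V/def2-TZVP//B3LYP-D3(BJ)/def2-SVP in the gas phase that comes to 20.1 kcal/mol.

What comes next in the kinds of energy? The enthalpy of activation is the difference in enthalpy between the transition state and the starting point of the count. Here going from electronic energy to enthalpy at B3LYP-D3(BJ)/def2-SVP in the gas phase lowers the barrier, counted from the reactant at its lowest located minimum, by 1.4 kcal/mol, and the result is a barrier in enthalpy above the reactant at its lowest located minimum at ωB97M-V/def2-TZVP//B3LYP-D3(BJ)/def2-SVP in the gas phase that comes to 19.7 kcal/mol.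

And the free energy? For this step going from electronic energy to free energy (harmonic, 1 atm) at B3LYP-D3(BJ)/def2-SVP in the gas phase moves the barrier, counted from the reactant at its lowest located minimum, by 0.8 kcal/mol, which counts as about the same, and the saddle point stands at a barrier in free energy (harmonic, 1 atm) above the reactant at its lowest located minimum at ωB97M-V/def2-TZVP//B3LYP-D3(BJ)/def2-SVP in the gas phase that comes to 21.9 kcal/mol.

How are the low modes treated? With the other treatment the calculation yields a barrier in free energy (low modes after Grimme, 1 atm) above the reactant at its lowest located minimum at ωB97M-V/def2-TZVP//B3LYP-D3(BJ)/def2-SVP in the gas phase that comes to 20.8 kcal/mol.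

What remains is the standard state, and for the harmonic treatment the step has a barrier in free energy (harmonic, 1 M) above the reactant at its lowest located minimum at ωB97M-V/def2-TZVP//B3LYP-D3(BJ)/def2-SVP in the gas phase that comes to 21.9 kcal/mol.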